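`O=[C:3]1[O:5][CH2:9][C@@H:4]1c1ncco1>>O=[C:3]=[O:5].c1coc([CH:4]=[CH2:9])n1`

`CN(C)C(=O)[C@H:4]1[CH2:9][O:5][C:3]1=O>>CN(C)C(=O)[CH:4]=[CH2:9].O=[C:3]=[O:5]`

One class holds both reactions shown: taken from left to right as drawn, either one is a loss of carbon dioxide from a beta-lactone ([2+2] cycloreversion to an alkene).

The oxazol-2-yl member and the dimethylcarbamoyl member share one four-membered ring on the left-hand side: C3 carries the carbonyl oxygen and is bonded to O5, O5 to the methylene carbon C9, C9 to C4, and C4 back to C3. Each left-hand side is that single ring molecule. Each right-hand side holds two separate molecules: carbon dioxide, built from C3, O5 and the carbonyl oxygen, and an alkene built on C4 and C9. The ring bonds C4-C3 and C9-O5 are gone on the right-hand side. In their place, C4-C9 rises to a double bond, and O5-C3 rises to a double bond. The one group that is changed stands on C4. In the oxazol-2-yl member it is a five-membered oxazole ring, joined to C4 through the ring carbon between its nitrogen and its oxygen. In the dimethylcarbamoyl member it is a dimethylamide group, joined to C4 through its carbonyl carbon. On each side, then, the group sits directly on an atom whose bonds change: on the left-hand side on the ring carbon C4, on the right-hand side on the alkene carbon C4.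

What is compared throughout is the electronic reaction energy at B3LYP-D3(BJ)/def2-SVP; reaction energies are ranked with their signs, the more negative being the lower, and not ranked at 1.0 kcal/mol or less apart; either member's reaction energy is a difference between the separate, relaxed molecules of the two sides: right-hand side less left-hand side; in the solvent model no structure is relaxed again: reactants and products stand as optimised in the gas phase.

The oxazol-2-yl member has a reaction energy of -15.5 kcal/mol in the gas phase, the dimethylcarbamoyl member one of -8.5 kcal/mol, so that the oxazol-2-yl member lies 7.0 kcal/mol lower.

In a conductor-like polarizable continuum model of acetonitrile the reaction energy of the oxazol-2-yl member is -13.3 kcal/mol and that of the dimethylcarbamoyl member -7.7 kcal/mol: the oxazol-2-yl member is lower in reaction energy by 5.6 kcal/mol.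

The difference, the dimethylcarbamoyl member's reaction energy less the oxazol-2-yl member's, is itself a reaction energy: that of a formal exchange, the dimethylcarbamoyl member's reaction run forwards and the oxazol-2-yl member's run backwards.

On going from the gas phase to the conductor-like model of acetonitrile the reaction energy of the oxazol-2-yl member shifts by +2.2 kcal/mol, the one of the dimethylcarbamoyl member by +0.8 kcal/mol: the difference goes from +7.0 kcal/mol to +5.6 kcal/mol, a change of 1.4 kcal/mol.

The count for this class covers 196 pairs built from 106 reactions: one reaction energy shifts by 2.7 kcal/mol and a pair's difference by 0.6 kcal/mol (median sizes); in eight pairs out of ten the difference changes by 1.0 kcal/mol at most; for the 140 pairs that can be ranked in the gas phase, the ranking in the conductor-like model of acetonitrile is the same in 120, reversed in none and too close to call in 20; that count includes this pair.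

In the case of one more pair from this class, the difference in the gas phase serves as the estimate in the conductor-like model of acetonitrile, to within 1.0 kcal/mol eight times out of ten; the ranking is kept in 120 of 140 ranked pairs; single reaction energies are shifted at least twice as much, 2.7 kcal/mol against 0.6 kcal/mol in the median; what is measured is the change of medium, not the error of the continuum model.

This pair: a change of 1.4 kcal/mol in the difference, outside the 1.0 kcal/mol that covers eight pairs in ten; the ranking is the same both times: the oxazol-2-yl member lies lower in the gas phase and in the conductor-like model of acetonitrile.

How often such an estimate holds was counted on some computed cases of the class; for further cases it may hold less often.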